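What exactly changes at the sulfur and the silicon in this step, and what stands around them?

Begin with the drawing, which puts the groups on the reacting atoms in plain view: `Cc1ccc(C(C)(C)[S@H+:6][SiH2-:1])cc1>>Cc1ccc(C(C)(C)[S:6][SiH3:1])cc1`.

The step drawn here, read from left to right, is a shift of a hydrogen from sulfur to silicon in the Lewis adduct of a silylene with a single thiol molecule, the second half of the insertion into the S-H bond, computed in the gas phase.

On the left, S6 carries a formal positive charge and three partners: H6, Si1 and a carbon that bears two methyl groups and a benzene ring. That ring has a further methyl group para to the point of attachment. Si1 carries a formal negative charge and has three partners of its own: S6 and two hydrogens. The reactant is one molecule with both formal charges in it, on neighbouring atoms, and its net charge is zero. On the right stands a neutral molecule with no formal charge on any atom. S6 has two partners there, the carbon with its methyl groups and Si1. Si1 has four partners: S6, the former H6 and two further hydrogens. Its three hydrogens make it a silyl group on sulfur. Si1-H6 is the new bond on the product side. S6-H6 is gone.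

One set of geometries, optimised at B3LYP-D3(BJ)/def2-SVP, serves both levels; electronic energies in the gas phase are used throughout; each reaction energy is taken between the reactant and the product, each at its lowest located minimum.

At B3LYP-D3(BJ)/def2-SVP this step's reaction energy is -42.3 kcal/mol; at ωB97M-V/def2-TZVP it is -44.6 kcal/mol; that is a shift of -2.3 kcal/mol.

For this class (141 counted steps), the shift has its median at -1.7 kcal/mol; -2.5 kcal/mol to -0.9 kcal/mol holds eight of ten; not among those counted, this step lies inside that span.

For a further step of this class, the reaction energy at ωB97M-V/def2-TZVP is estimated as the one at B3LYP-D3(BJ)/def2-SVP less 1.7 kcal/mol, allowing 0.8 kcal/mol, as far as that span reaches from the median; that margin is on the change of level alone.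

Worked on this step, -42.3 kcal/mol less 1.7 kcal/mol makes -44.0 kcal/mol; the value computed at ωB97M-V/def2-TZVP is -44.6 kcal/mol, 0.6 kcal/mol away, inside the margin; without the median shift the two values lie 2.3 kcal/mol apart.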